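Start with the two molecules as drawn. In the nitrone `C=C/[CH:3]=[N+:6](/C)[O-:4]`, C3 is joined by a double bond to N6 and carries a vinyl group and a hydrogen. N6 bears the positive formal charge and a methyl group, and O4, bonded to N6, bears the negative formal charge. The alkyne `CCOC(=O)C[C:5]#[CH:8]` has its triple bond between C5 and C8. C8 bears a hydrogen, and C5 carries a methylene group attached to the ester group.

Which atoms can pair up? C3 and O4 are the two ends of the nitrone, C5 and C8 are the two ends of the triple bond, and the molecules can meet in two orientations. On the path named substituted carbon at oxygen, `C=C/[CH:3]=[N+:6](/C)[O-:4].CCOC(=O)C[C:5]#[CH:8]>>C=C[C@H:3]1[N:6](C)[O:4][C:5](CC(=O)OCC)=[CH:8]1`, C3-C8 and O4-C5 form. On the path named substituted carbon at carbon, `C=C/[CH:3]=[N+:6](/C)[O-:4].CCOC(=O)C[C:5]#[CH:8]>>C=C[C@@H:3]1[N:6](C)[O:4][CH:8]=[C:5]1CC(=O)OCC`, C3-C5 and O4-C8 form. Each product is a five-membered ring holding C3, N6, O4 and both alkyne carbons, with C5 and C8 joined by a double bond. C3-N6 drops to a single bond on both paths. C5, with its ester-bearing arm, is bonded to O4 in the one product and to C3 in the other.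

What should the structures lead one to expect? The forecaster reasoned that the methylene group would keep the ester group from polarising the triple bond strongly. It reasoned that orbital coefficients and the room around the nitrone carbon would then be in control. The forecaster expected large coefficients on C3 and on C8 to pair up. An approach of C3 to C5 would bring the vinyl group and the ester-bearing arm into extra nonbonded contacts, and the forecaster thought that the ester group was too remote to rescue that orientation. Both arguments should favour C3 bonding to C8 and O4 bonding to C5. The forecaster expected that the substituted carbon at oxygen path would have the lower barrier.

For the energies, unless something else is named, an energy here is an electronic energy at ωB97M-V/def2-TZVP on geometries from B3LYP-D3(BJ)/def2-SVP in the gas phase and a barrier is counted from the separated molecules. The blind forecast that the substituted carbon at oxygen path would have the lower barrier does not hold: the barrier in electronic energy above the separated molecules at ωB97M-V/def2-TZVP//B3LYP-D3(BJ)/def2-SVP in the gas phase on the substituted carbon at carbon path, 11.8 kcal/mol, and that on the substituted carbon at oxygen path, 11.4 kcal/mol, are about the same.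

How far have the new bonds come at each saddle point? Bond orders are Wiberg bond orders in the IAO basis, at B3LYP-D3(BJ)/def2-SVP. The optimised structure for the orientation with C3 on C8 has lengths of 2.17 Å for C3-C8 and 2.06 Å for O4-C5 at the transition state of the substituted carbon at oxygen path. C3-C8 has covered 36% of the way to its product bond order, and O4-C5 has covered 32% of the way to its product bond order.

The other orientation puts C3 on C5 and O4 on C8. Here the saddle point shows lengths of 2.23 Å for C3-C5 and 1.98 Å for O4-C8 at the transition state of the substituted carbon at carbon path. C3-C5 has covered 32% of the way to its product bond order, and O4-C8 has covered 36% of the way to its product bond order. O4-C8 and C3-C5 are about equally far along at the transition state of the substituted carbon at carbon path.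

Where along the reaction do these saddle points stand? The transition state is early in both paths.

How do the two barriers compare? Set side by side, the barrier in electronic energy above the separated molecules at ωB97M-V/def2-TZVP//B3LYP-D3(BJ)/def2-SVP in the gas phase of the substituted carbon at oxygen path and that of the substituted carbon at carbon path lie 0.4 kcal/mol apart, which counts as about the same. In the calculation, the substituted carbon at oxygen path and the substituted carbon at carbon path lie too close to name a winner. The barrier in electronic energy above the separated molecules at B3LYP-D3(BJ)/def2-SVP in the gas phase on the substituted carbon at carbon path, 7.4 kcal/mol, and that on the substituted carbon at oxygen path, 7.3 kcal/mol, are about the same.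

Beyond the transition states lie the two ring products. The reaction energy in electronic energy between the separate, relaxed molecules of the two sides at ωB97M-V/def2-TZVP//B3LYP-D3(BJ)/def2-SVP in the gas phase on the substituted carbon at carbon path, -47.6 kcal/mol, is higher than that on the substituted carbon at oxygen path, -48.7 kcal/mol.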